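`O=[C:8]1[CH:4]=[C:2](c2ccncc2)[C@@H:9]1F`

As drawn, C9 bears a fluorine atom and a hydrogen atom, and it is the one stereocentre marked in the reactant. Its ring neighbour C2 bears a pyridine ring, attached through the ring carbon opposite the nitrogen. The other ring neighbour of C9 is C8, which carries the carbonyl oxygen. Between C8 and C2 stands C4, with one hydrogen atom.

The reactant is `O=[C:8]1[CH:4]=[C:2](c2ccncc2)[C@@H:9]1F`. It is a neutral molecule, and its core is a four-membered all-carbon ring holding a ketone and one double bond. The pyridine substituent is a six-membered ring with one nitrogen atom, and it carries no further group.

In the reaction the ring opens at one place: C8-C9 breaks. C8-C4 rises to a double bond, and C2-C9 rises to a double bond as well, while C4-C2 drops to a single bond. These three bonds are all present in the reactant, and the reaction joins no pair of atoms that was unbonded. The two drawings fix the connections at the two ends of the path; what the path costs in energy cannot be read from them.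

The product is `O=[C:8]=[CH:4]/[C:2](c1ccncc1)=[CH:9]\F`, an open chain whose four former ring carbons run in the order C8, C4, C2, C9. C8 keeps its oxygen and now stands at the centre of a ketene unit, with a double bond on each side. C4 keeps its hydrogen atom and links that unit to C2. The pyridine ring stays on C2, now a carbon of the alkene. C9 closes the chain and still carries its fluorine and hydrogen atoms, now as the alkene's far end, and the drawing gives that alkene a defined configuration in place of the stereocentre.

For this reaction's class there is a card, counted over 59 reactions that we computed ourselves; as drawn, each is an electrocyclic ring opening of a cyclobutenone to a vinylketene, and each has a path that joins its two ends; all of them are computed here along the path that forms the new stereogenic double bond in the (E) form, and have an aryl or hetaryl group as their varied group. Energies are electronic energies at ωB97M-V/def2-TZVP//B3LYP-D3(BJ)/def2-SVP in the gas phase; a barrier counts from the minimum at the reactant end of the path. The card's barriers have a median of 29.2 kcal/mol; eight of ten lie between 24.1 kcal/mol and 37.2 kcal/mol. As an estimate for a member left out, the median of the others has a mean absolute error of 4.5 kcal/mol; for 20% of the members it lies within two kcal/mol. Left out in its turn, this reaction is given 29.1 kcal/mol. Computed for this reaction itself, the barrier is 36.9 kcal/mol. This barrier lies inside the span in which eight of ten of the card's barriers lie. The estimate is 7.8 kcal/mol too low; this miss is larger than the card's mean error, 4.5 kcal/mol. At the saddle point, for C8-C9 eight of ten of the card's reactions have 2.11 Å to 2.17 Å, the card estimates 2.13 Å, and the calculation gives 2.10 Å. Judged by how far the bond changes have come, the transition state is central.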